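Faced with `CNCC[C@@H:8](c1cc2c(cc1)cccc2)n1nc(C)nn1.c1cc2c(cc1)C(=O)[N:9](C2=O)[O:7]>>[C:8](c1ccc2ccccc2c1)(n1nnc(C)n1)CCNC.c1cccc2C([N:9](C(c21)=O)[OH:7])=O`, the forecaster reasoned that the oxygen-centred radical of the phthalimide oxyl would take H8 from C8 and leave a carbon radical beside the neutral hydroxy imide. The forecaster was shown the structures, the changing bonds, the method and what was asked, but no number. Read left to right, the step is a hydrogen atom transfer to the phthalimide N-oxyl radical.

The forecaster reasoned that C8 was a tertiary centre benzylic to the naphthyl ring and that it also carried a ring nitrogen of the tetrazole. The carbon radical should be well delocalised into the naphthalene system with some extra help from the nitrogen lone pair, so the C8-H8 bond should be fairly weak. The new bond to oxygen in the hydroxy imide should be somewhat stronger than this activated bond at carbon. The forecaster reasoned that the tetrazole was strongly electron-withdrawing. The oxyl radical was thought to prefer hydridic, electron-rich hydrogens, so this polar mismatch should take away some charge-transfer stabilisation at the transition state. It argued that C8 would have to flatten as H8 left and that the naphthyl ring would need to align with the breaking bond. It also expected some binding between the partners to be given up at the transition state. From these effects the forecaster inferred a figure for the barrier. A nearly thermoneutral to mildly exothermic transfer should place the hydrogen roughly centrally, slightly early on the carbon side. Bonds from hydrogen to oxygen were thought to be intrinsically shorter than those to carbon, so H8-O7 should be the shorter of the two at the saddle point.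

The zero is the complex of the two partners, in gas-phase electronic energy. Behind the energies and structures stands OrbMol v2, which is a neural network potential. The potential approximates ωB97M-V/def2-TZVPD. Every electronic energy carries a correction from a small network taught on like steps at the potential's target DFT level.

The energy balance of the step is a -0.6 kcal/mol reaction energy between the two end minima, where the products stay together as one complex. The transfer of H8 has a barrier of 22.8 kcal/mol. The blind forecast of 14.5 kcal/mol for the barrier lay 8.3 kcal/mol too low. Just one starting conformer and arrangement of the partners was followed.

At O7, the calculated geometries have an N9-O7 length of 1.25 Å at the path's reactant end, an N9-O7 distance of 1.32 Å at the transition state and an N9-O7 distance of 1.36 Å at the path's end.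

The bond C8-H8 breaks in this step. The computed structures show C8-H8 measuring 1.09 Å at the reactant end and a C8-H8 distance of 1.31 Å at the saddle. The forecast of 1.29 Å for C8-H8 proved 0.02 Å too short.

The bond H8-O7 forms in this step. The optimised geometries give H8-O7 of length 0.97 Å at the product end of the path and an H8-O7 distance of 1.23 Å in the transition state. The guess of 1.22 Å for H8-O7 proved 0.01 Å too short. Electronic energies hold no zero-point energy, and a hydrogen moves in this step.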